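A silyl group on a methylene carbon, a carbon-carbon double bond next to that carbon, and a para-chlorophenyl ring on the other end of the double bond: that is what the starting molecule brings, and the whole change is drawn in `Clc1ccc(/[CH:2]=[CH:5]/[CH2:1][SiH3:8])cc1>>Clc1ccc([C@@H:2]([SiH3:8])[CH:5]=[CH2:1])cc1`. The step drawn here, read from left to right, is a 1,3-silyl shift of an allylsilane.

Start with the reactant, `[SiH3:8][CH2:1]/[CH:5]=[CH:2]/c1ccc(Cl)cc1`, and walk along the chain. Si8 carries three hydrogens and is bonded to C1. C1 is the methylene carbon, with two hydrogens, and a single bond joins it to C5. C5 holds one hydrogen and is doubly bonded to C2. C2 holds one hydrogen and the aryl ring, and the chlorine stands para to the ring carbon bonded to C2. The double bond is drawn trans, with the aryl ring on C2 and the silylmethyl group on C5 on opposite sides. Beyond these groups, nothing else sits on the four reacting atoms: no alkyl group, no oxygen, no nitrogen. Chlorine and silicon are the only atoms in the molecule other than carbon and hydrogen.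

Now the bookkeeping, which a pencil can do. Si8-C2 forms. Si8-C1 breaks. C1-C5 rises to a double bond. C5-C2 drops to a single bond. So one bond to silicon is made, one bond to silicon is lost, and the double bond ends up one position along the three-carbon chain. Nothing enters and nothing leaves: reactant and product are isomers, and every hydrogen stays on the atom where it started. The silyl group simply has a new carbon partner at the other end of the chain.

The product, `[CH2:1]=[CH:5][C@H:2]([SiH3:8])c1ccc(Cl)cc1`, looks different at both ends of that chain. C1 is now a bare methylene end, and with C5 it makes up a vinyl group. C2 bears four different groups: a hydrogen, the silyl group, the para-chlorophenyl ring and the vinyl group. It is a stereocentre, drawn as one configuration, and the reactant has none. In the reactant the double bond is joined directly to the aryl ring. In the product C2 stands between the ring and the double bond.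

A bond's progress is the share made of its change in Wiberg bond order from end to end of the path; the energies, electronic, in the gas phase, at B3LYP-D3(BJ)/def2-SVP, count from the minimum at the reactant end of the path. The barrier comes to 48.1 kcal/mol, the reaction energy to +6.6 kcal/mol. The saddle point in numbers: Si8-C2 2.34 Å (bond order 0.24) and Si8-C1 2.42 Å (bond order 0.21). 52%: so far, on the mean, the two forming and breaking bonds have come at the saddle point; over 45 steps of the class, computed alike, the median is 52%, and the middle eight tenths run from 50% to 54%: this step lies inside that span. Halved at the median of their reaction energies, +4.2 kcal/mol, these steps show a median of 51% at the saddle points of the less uphill half and of 53% in the other half: in this class the bonds have come less far at the saddle points of the less uphill steps; this step is of the more uphill half. Three classes computed alike, in the order of their median reaction energies, each with that median and with the median of how far the bonds have come at its saddle points: a Diels-Alder reaction with an alkyne as the dienophile, 78 steps: -54.9 kcal/mol, 29%; a transfer of two hydrogens from an amine borane to a carbonyl group, 148 steps: -16.1 kcal/mol, 38%; this step's class, 45 steps: +4.2 kcal/mol, 52%. Of every 100 steps of this step's class 0 have the bond in Si8-C2's place further along at the saddle point, 100 the one in Si8-C1's place, and in 0 the two are level or no call can be made; in this step Si8-C1 is the further along. In this step's class the bonds have come within 2 points of the class's median in eight of ten or more of the steps: so much to allow for on a next step of the class; less far the less uphill that next step is.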